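What has to happen in `N#CC[C@:5]1(c2ccccc2)[CH2:2][C:3](=O)[O:9]1>>N#CC[C:5](c1ccccc1)=[O:9].O=[C:3]=[CH2:2]`, and how high is the barrier for it?

Start with the bonds. Two bonds have to break, C2-C5 and O9-C3, and no bond forms between atoms that were apart. C2-C3 rises to a double bond, and so does C5-O9.

Now look at where these atoms sit in the reactant, `N#CC[C@:5]1(c2ccccc2)[CH2:2][C:3](=O)[O:9]1`. It holds a ring of four atoms: C5 is joined to C2, C2 to C3, C3 to O9, and O9 back to C5. C2 is a methylene carbon. C3 is the carbonyl carbon of the lactone: it bears an oxygen outside the ring and is tied to the ring oxygen O9. C5 is the stereocentre, and it bears the phenyl ring and the cyanomethyl group as well as C2 and O9.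

The two bonds that break share no atom: they stand opposite each other in the ring. Cut both, and the ring comes apart into two pairs of atoms. One pair, C5 and O9, keeps the phenyl ring and the cyanomethyl group and leaves as the ketone `N#CC[C:5](=[O:9])c1ccccc1`, with O9 as its carbonyl oxygen. C5 now bears three groups and is a stereocentre no longer. The other pair, C2 and C3, leaves as ketene `[CH2:2]=[C:3]=O`, with C3 still holding the oxygen that stood outside the ring. The cyano group and the phenyl ring carry no labelled atom, and they pass through the step as drawn. One molecule has become two.

Between the ring and this pair of molecules lies one saddle point, and its height is what you asked about.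

Energies are electronic, at B3LYP-D3(BJ)/def2-SVP; the barrier is counted from the minimum at the reactant end of the path; each number in a solvent rests on single points at the gas-phase geometries and is set against the gas phase; 0.5 kcal/mol or less counts as about the same.

The calculation finds for this cleavage a barrier of 50.2 kcal/mol in the gas phase.

In the conductor-like model acetonitrile raises the barrier by 1.0 kcal/mol and toluene raises it by 0.6 kcal/mol.

In SMD acetonitrile raises the barrier by 1.6 kcal/mol and toluene raises it by 1.1 kcal/mol.

The two continuum models part most for acetonitrile: SMD gives a barrier 0.6 kcal/mol higher than the conductor-like model.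

Charges are IAO charges.

The labelled atoms are the methylene carbon C2, the carbonyl carbon C3, the stereocentre C5 and the ring oxygen O9, and at them C2-C5 and O9-C3 break and C2-C3 and C5-O9 rise to double bonds.

Signs aside, the labelled atoms bear 0.19 e more charge at the transition state than at the reactant end of the path.

In every 100 steps computed alike whose labelled atoms bear over 0.10 e more charge, signs aside, at the transition state, acetonitrile in the conductor-like model lowers the barrier in 62, raises it in 17 and leaves it about the same in 21: this step belongs to the 17 with the higher barrier; in SMD acetonitrile raises this step's barrier.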